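How far along its path does the saddle point of this step lie, and does that go with the rest of its class?

Start at the reactant end of the path, where every bond is still as drawn on the left: `C[C:3](=[O:4])[C:5](C(F)F)=[C:7]=[O:6].[CH:9]#[CH:10]>>C[c:3]1[o:4][cH:9][cH:10][c:7](=[O:6])[c:5]1C(F)F`. As drawn, from left to right, this step is a [4+2] cycloaddition of an alpha-oxoketene with an alkyne to a 4H-pyran-4-one.

Take the left side atom by atom. One partner, `C[C:3](=[O:4])[C:5](=[C:7]=[O:6])C(F)F`, is a ketene: C7 is doubly bonded to O6 on the one side and to C5 on the other. C5 bears two groups, a difluoromethyl group and an acetyl group. The acetyl group is built on C3, which is doubly bonded to O4 and carries a methyl group. Read from the oxygen, the chain runs O4, C3, C5, C7: four atoms, joined by a double, a single and a double bond. The other partner, `[CH:9]#[CH:10]`, is ethyne: C9 and C10 are joined by a triple bond, and each bears one hydrogen and no other group.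

Now the bonds. Two bonds form, O4-C9 and C7-C10, and no bond breaks. The rest is a shift of bond order along the chain: O4-C3 drops to a single bond, C5-C7 drops to a single bond, C3-C5 rises to a double bond, and C9-C10 goes from triple to double. O6 stays on C7 as the carbonyl oxygen of the product.

On the right, `C[c:3]1[o:4][cH:9][cH:10][c:7](=[O:6])[c:5]1C(F)F` holds a ring of six atoms, running O4, C9, C10, C7, C5, C3 and back to O4. The methyl group stays on C3, the difluoromethyl group stays on C5, and C9 and C10 each keep their hydrogen.

So the two new bonds have different surroundings as drawn. O4-C9 joins the acetyl oxygen to an ethyne carbon, and the methyl-bearing C3 stands next to O4. C7-C10 joins the ketene carbon to the other ethyne carbon, and C5, with its difluoromethyl group, stands next to C7.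

Counted from the complex of the two partners, the energies are electronic, at B3LYP-D3(BJ)/def2-SVP in the gas phase; how far a bond has come is measured by the share made of its change in Wiberg bond order from end to end of the path. The barrier comes to 18.7 kcal/mol, the reaction energy to -63.2 kcal/mol. The saddle point in numbers: O4-C9 2.22 Å (bond order 0.17) and C7-C10 2.07 Å (bond order 0.33). There the two forming bonds have come 23% of their way on the mean; in its class, 244 steps computed alike, the median is 24% and eight of ten lie between 15% and 27%: this step lies inside that span. Cut in two at their median reaction energy, -58.4 kcal/mol, these steps part so: the more downhill half has its saddle points at a median of 23%, the other half at 25%: in this class the bonds have come less far at the saddle points of the more downhill steps; this step is of the more downhill half. Taken class by class, 154 classes computed alike: the classes' saddle points lie at a median of 26% in the third with the most downhill median reaction energies (-108.0 kcal/mol to -35.0 kcal/mol), 39% in the middle third, 51% in the third at the uphill end (-10.0 kcal/mol to +38.3 kcal/mol); this step's class, at -58.4 kcal/mol, belongs to the first third; for related steps textbooks know this direction, the more downhill the earlier the saddle point, as the Hammond postulate. Over the steps of this step's class the bond in O4-C9's place is the further along at the saddle point in 0 of every 100, the one in C7-C10's place in 67; in 33 the two are level or no call can be made; in this step C7-C10 is the further along. On a next step of this step's class allow for 9 points to either side of the class's median: eight of ten or more of its steps lie within that; less far the more downhill that next step is.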